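Notes to self on the loss of carbon monoxide from `N#CC(=O)C(=O)ON`. The forecaster's first thought was that this should be an extrusion in which the cyano carbon would hop from the ketone carbon onto the neighbouring carbonyl carbon. The labelled reaction is `N#[C:5][C:9](=[O:4])[C:2](=O)ON>>[O+:4]#[C-:9].N#[C:5][C:2](=O)ON`. As drawn, C9 sits between C5 and C2 and carries O4. C2-C5 forms. C9-C2 breaks and C9-C5 breaks. The products are `[C-]#[O+]` and `N#CC(=O)ON`.

The forecaster pictured C2, C5 and C9 as a triangle at the transition state. It reasoned that the cyano group would be a fair migrating group, since the nitrile could take up partial charge on the moving carbon. It thought that the carbonyl at C2 would offer an orbital to receive that carbon. Against this, the forecaster argued that such a shift would demand heavy reorganisation with scant help from lone pairs, so it expected a slow thermal reaction and set its barrier accordingly. For the geometry, the forecaster assumed that the bond changes would be roughly symmetric. The new bond was expected to be long still, and the bond from the ketone carbon to the cyano carbon was expected to be stretched beyond a normal single bond. The forecaster judged that forming and breaking bonds would be comparably developed and that the energy released would be small, so it expected a central transition state.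

Now the calculation, geometry to begin with. Three of the four labelled atoms do make a ring at the saddle point, and O4 hangs outside it. For the new bond the optimised saddle point has a C2-C5 distance of 1.93 Å at the transition state, against a C2-C5 distance of 1.48 Å at the product end of the path. The blind forecast of 1.95 Å for C2-C5 at the transition state came out 0.02 Å too long, which counts as a hit. The bond that lets the cyano carbon go starts from a C9-C5 distance of 1.47 Å at the reactant end of the path, and the saddle point has a C9-C5 distance of 2.16 Å at the transition state. On this length, the forecast of 1.85 Å for C9-C5 came out 0.31 Å too short. The third side of the triangle is worth writing down too: a C9-C2 distance of 1.54 Å at the reactant end of the path, then a C9-C2 distance of 1.54 Å at the transition state.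

A definition for what comes next: by bond order is meant the Wiberg bond order in the IAO basis, by charge the IAO charge. Bond by bond, C9-C5 has covered 75% of the way to its product bond order at the transition state, and C2-C5 has covered 41% of the way to its product bond order. For the remaining side, C9-C2 has covered 6% of the way to its product bond order. The bond changes are thus more uneven than the roughly symmetric, comparably developed ones that the forecaster expected. The carbonyl bond outside the ring shows a bond order of 2.32 for C9-O4. As for the sequence, along the path C2-C5 lags behind C9-C5, and along the path C2-C5 changes before C9-C2. The path runs in one stage. Averaged, the three forming and breaking bonds have made 41% of their change in bond order on average at the transition state, and the calculation assigns a synchronicity of 0.57 at the transition state. Where the saddle point lies: the blind forecast that the transition state would be central holds: the saddle point is central.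

One charge pair for later reference: C5 carries a charge of 0.09 e on C5 at the reactant end of the path and a charge of -0.12 e on C5 at the transition state.

Energies come at the end. The convention: barriers are counted from the minimum at the reactant end of the path; unless something else is named they are given in electronic energy, in the gas phase, at B3LYP-D3(BJ)/def2-SVP. Between the two ends I note a reaction energy in electronic energy between the minima at the two ends of the path at B3LYP-D3(BJ)/def2-SVP in the gas phase that comes to 2.9 kcal/mol. Single points on the same structures give a barrier of 65.1 kcal/mol in electronic energy above the minimum at the reactant end of the path at ωB97M-V/def2-TZVP//B3LYP-D3(BJ)/def2-SVP in the gas phase. A second functional yields a barrier of 65.4 kcal/mol in electronic energy above the minimum at the reactant end of the path at M06-2X/def2-TZVP//B3LYP-D3(BJ)/def2-SVP in the gas phase. At the level of the geometry the climb comes out as a barrier of 68.2 kcal/mol in electronic energy above the minimum at the reactant end of the path at B3LYP-D3(BJ)/def2-SVP in the gas phase. The blind forecast of 58.0 kcal/mol for the barrier in electronic energy above the minimum at the reactant end of the path at B3LYP-D3(BJ)/def2-SVP in the gas phase came out 10.2 kcal/mol too low. B3LYP-D3(BJ)/def2-SVP puts this step's reaction energy too high: on the same geometries ωB97M-V/def2-TZVP gives -3.9 kcal/mol. In electronic energy the step is therefore downhill, not uphill.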